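Question: which bonds change in `C/[N+:4]([O-:6])=[CH:5]/c1cccc(Cl)c1.C1[CH:7]=[CH:8]1>>C[N:4]1[O:6][C@@H:8]2C[C@@H:7]2[C@@H:5]1c1cccc(Cl)c1`, and what barrier does this step have? The step drawn here, read from left to right, is a 1,3-dipolar cycloaddition of a nitrone to an alkene. On the nitrone, N4 carries a methyl group and a positive formal charge, and the negative formal charge stands on O6. C5, joined to N4 by the double bond, carries one hydrogen and a chlorophenyl group, whose chlorine stands meta to the ring carbon bonded to C5. The alkene is cyclopropene: C7 and C8 share the double bond, each carries one hydrogen, and a methylene group bonded to both completes a three-membered ring. Two bonds form: C5-C7 and O6-C8. C5-N4 drops to a single bond. C7-C8 drops to a single bond as well. The product is bicyclic and carries no formal charges: N4, O6, C8, C7 and C5 make up a five-membered ring, fused to the three-membered ring at C7 and C8. C5, C7 and C8 are stereocentres as drawn, each bearing one hydrogen. The barriers told here are electronic energies, all at B3LYP-D3(BJ)/def2-SVP; a barrier is counted from the separated molecules; the geometries are those optimised in the gas phase, and a solvent model enters by single-point energies on them. For this step the calculation gives a barrier of 4.2 kcal/mol in the gas phase and of 5.4 kcal/mol in a conductor-like polarizable continuum model of toluene; that makes a shift of +1.2 kcal/mol. In the class as counted, 489 steps, the same change of medium shifts the barrier by +1.6 kcal/mol in the median, and by +0.9 kcal/mol to +2.4 kcal/mol in eight of ten; this step, itself counted, lies within that span. With a further step of the class in view, the estimate of the barrier in the conductor-like model of toluene is the value in the gas phase plus 1.6 kcal/mol, in most cases within 0.8 kcal/mol (so far does the span reach from its median); the margin speaks of the shift alone and leaves open whether the continuum model is right. For the step at hand, 4.2 kcal/mol plus 1.6 kcal/mol gives 5.8 kcal/mol, and the calculation in the conductor-like model of toluene has 5.4 kcal/mol, a distance of 0.4 kcal/mol, inside the margin; had nothing been added, 1.2 kcal/mol would lie between the two.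

How often such an estimate holds was counted on some computed cases of the class; for further cases it may hold less often.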